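`C[BH-:8](C)[N+:7](C1OCCO1)=[CH2:5]>>C[B:8](C)[N:7](C1OCCO1)[CH3:5]`

`C[BH-:8](C)[N+:7](C(F)(F)F)=[CH2:5]>>C[B:8](C)[N:7](C(F)(F)F)[CH3:5]`

The two reactions drawn here belong to one class: read from left to right, each is a hydride shift from boron to carbon in the Lewis adduct of a borane and an imine.

What stays the same in the 1,3-dioxolan-2-yl member and the trifluoromethyl member is the working end of the molecule. Boron B8 carries two methyl groups and one hydrogen, H8, and it is bonded to nitrogen N7. N7 in turn is double-bonded to the methylene carbon C5. As drawn, B8 bears a formal minus charge and N7 a formal plus charge. In both members H8 passes from boron to carbon: the H8-C5 bond forms, the B8-H8 bond breaks, and C5-N7 drops to a single bond. The one thing changed is the third group on N7, and N7 is the atom that links C5 and B8, so the changed group stands on a direct neighbour of both reacting heavy atoms. In the 1,3-dioxolan-2-yl member that group is a five-membered ring of three carbons and two oxygens, attached through the carbon between the two oxygens. In the trifluoromethyl member it is a single carbon carrying three fluorines. Each product is a neutral molecule: B8 keeps its two methyl groups and its bond to N7, and N7 holds the unchanged group, B8 and a new methyl group built from C5 and the former H8.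

Either member's barrier starts from the reactant at its lowest located minimum; two barriers that lie 1.0 kcal/mol or less apart count as too close to call; one set of geometries, from B3LYP-D3(BJ)/def2-SVP, serves both levels; the barriers are given in electronic energy, in the gas phase.

The 1,3-dioxolan-2-yl member's barrier stands at 24.8 kcal/mol and the trifluoromethyl member's at 18.4 kcal/mol at B3LYP-D3(BJ)/def2-SVP: the trifluoromethyl member has the lower barrier, by 6.4 kcal/mol.

At B3LYP-D3(BJ)/def2-TZVP the calculation gives 24.5 kcal/mol for the 1,3-dioxolan-2-yl member and 17.7 kcal/mol for the trifluoromethyl member; the trifluoromethyl member's is the lower by 6.8 kcal/mol.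

The 1,3-dioxolan-2-yl member's barrier moves by -0.3 kcal/mol from B3LYP-D3(BJ)/def2-SVP to B3LYP-D3(BJ)/def2-TZVP, the trifluoromethyl member's by -0.7 kcal/mol: the gap (the trifluoromethyl member's barrier less the 1,3-dioxolan-2-yl member's) goes from -6.4 kcal/mol to -6.8 kcal/mol and so moves by 0.4 kcal/mol.

Across 130 counted pairs of 95 reactions in this class, the same change of level moves a barrier by 0.3 kcal/mol in the median and a pair's gap by 0.3 kcal/mol, sizes without sign; eight of ten gaps move by 0.5 kcal/mol or less; of the 83 pairs whose gap is called at B3LYP-D3(BJ)/def2-SVP, the order at B3LYP-D3(BJ)/def2-TZVP is the same in 80, the reverse in none and too close to call in 3; this pair is among those counted.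

Where a further pair of the class comes in, the gap at B3LYP-D3(BJ)/def2-SVP carries over to B3LYP-D3(BJ)/def2-TZVP as it is, within 0.5 kcal/mol in eight cases of ten; a barrier by itself moves by 0.3 kcal/mol in the median, no further than a gap (0.3 kcal/mol); none of these numbers says how accurate either level is.

The gap of this pair moves by 0.4 kcal/mol, which lies within the 0.5 kcal/mol that covers eight cases of ten; the trifluoromethyl member has the lower barrier at B3LYP-D3(BJ)/def2-SVP and at B3LYP-D3(BJ)/def2-TZVP alike: the order holds.

How often such an estimate holds was counted on some computed cases of the class; for further cases it may hold less often.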